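A: Here is the step as drawn: `O[C@@H]1[C@@H](O)[C@H](Oc2cc(cc([c:6]2)OC[CH:5]=[CH2:2])/C=C/c2ccc(OS(=O)(O)=O)cc2)O[C@H](C(O)=O)[C@H]1O>>c1c([c:6]2c(OC[CH:5][CH2:2]2)cc1/C=C/c1ccc(cc1)OS(=O)(=O)O)O[C@H]1[C@@H]([C@@H](O)[C@@H]([C@H](O1)C(=O)O)O)O`. C6 sits on a benzene ring between two carbons that each carry an oxygen: one oxygen links the sugar ring with its carboxylic acid group, the other links the allyl group. C5 and its terminal neighbour C2 make up the double bond of that allyl group. Across the ring stands the alkene arm to a second benzene ring with its sulfate group, and no drawn bond changes there.

B: Which bonds change?

A: C2-C6 forms. C2-C5 falls to a single bond. In the product, C5 carries the unpaired electron.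

This is a six-membered ring closure by an aryl radical on an allyl group.

B: Which atoms make up the new ring?

A: As drawn, C6, C2 and C5 are in it, along with the methylene group and the ether oxygen of the former allyl group, and the ring carbon bearing that oxygen.

B: How close are C2 and C6 in the transition structure?

A: The optimised structure has C2-C6 measuring 2.34 Å in the transition state. The product has C2-C6 measuring 1.51 Å at the product end.

B: And what of the double bond across the three structures?

A: The reactant has C2-C5 at 1.32 Å at the reactant end, the transition state C2-C5 at 1.35 Å in the transition structure, and the product C2-C5 at 1.48 Å at the path's product end.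

B: How large is the barrier, then?

A: The neural network potential OrbMol v2 provided energies and geometries. For the energies, gas-phase electronic energy is meant, counted from the starting minimum. The calculation puts a 4.3 kcal/mol barrier on this ring closure. The path was followed from one initial conformer.

B: And where does the step finish?

A: The step comes with a reaction energy of -41.5 kcal/mol from one end of the path to the other. The potential was fitted to ωB97M-V with def2-TZVPD.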